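`[CH2:8]=[N+:7]=[N-:1].C/[N:2]=[CH:9]/CC(F)F`

The drawing already says which groups stand at the reacting atoms. In the diazo compound, the carbon C8 carries two hydrogens, the middle nitrogen N7 joins it to the terminal nitrogen N1, and N1 carries no substituent. The diazo compound has a formal positive charge on N7 and a formal negative charge on N1. In the imine, N2 carries a methyl group, and C9 carries one hydrogen and a methylene group joined to a carbon with two fluorine atoms. The reaction as drawn is `[CH2:8]=[N+:7]=[N-:1].C/[N:2]=[CH:9]/CC(F)F>>C[N:2]1[N:1]=[N:7][CH2:8][C@H:9]1CC(F)F`.

The step drawn here, read from left to right, is a 1,3-dipolar cycloaddition of a diazo compound to an imine.

Two bonds form: C8-C9 is a new bond between the two carbons, and N1-N2 is a new bond between the terminal nitrogen of the diazo compound and the imine nitrogen. C9-N2 drops to a single bond, and C8-N7 drops to a single bond. The product as drawn holds a five-membered ring of two carbons and three nitrogens. The methyl group remains on N2, and the fluorinated side chain remains on C9, which is drawn with a defined configuration. What the drawing leaves open is the height of the climb and the place of the transition state on the way; the calculation has to supply both.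

Throughout the discussion, barriers are counted from the complex of the two partners; unless something else is named they are given in electronic energy, in the gas phase, at B3LYP-D3(BJ)/def2-SVP. For the changing bonds, bond orders are Wiberg bond orders in the IAO basis. The atoms to watch along the path are C8 and C9, and with them N1 and N2. At 24% of the stretch of the path in which the bonds change the electronic energy at B3LYP-D3(BJ)/def2-SVP in the gas phase is 16.0 kcal/mol above the complex of the two partners, with C8-C9 at 2.29 Å (bond order 0.22), N1-N2 at 2.40 Å (0.13).

Where does the transition state lie? The transition state comes at 40% of the stretch of the path in which the bonds change. How far apart do C8 and C9 stand there, and N1 and N2? At 40% of the stretch of the path in which the bonds change the electronic energy at B3LYP-D3(BJ)/def2-SVP in the gas phase is 19.9 kcal/mol above the complex of the two partners, with C8-C9 at 2.05 Å (bond order 0.47), N1-N2 at 2.24 Å (0.30). How high is the climb to that point? The calculation gives a barrier of 19.9 kcal/mol in electronic energy above the complex of the two partners at B3LYP-D3(BJ)/def2-SVP in the gas phase. Beside it stands a barrier of 21.2 kcal/mol in electronic energy above the complex of the two partners at ωB97M-V/def2-TZVP//B3LYP-D3(BJ)/def2-SVP in the gas phase. The path has a single stage. How far have the two forming bonds come at the transition state? The two forming bonds have made 37% of their change in bond order at the transition state, on average: by that measure (under 40% early, over 60% late) it is early; where it lies on the way, in per cent of the stretch, is another measure.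

Look again at C8 and C9, and at N1 and N2. At 99% of the stretch of the path in which the bonds change the electronic energy at B3LYP-D3(BJ)/def2-SVP in the gas phase is 12.2 kcal/mol below the complex of the two partners, with C8-C9 at 1.54 Å (bond order 0.98), N1-N2 at 1.46 Å (1.01). At 99% of that stretch the path is not yet at its end: the energy there lies 7.6 kcal/mol above the minimum at the product end of the path. The step comes out with a -19.8 kcal/mol reaction energy in electronic energy between the minima at the two ends of the path at B3LYP-D3(BJ)/def2-SVP in the gas phase.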